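`NN(O)[NH:4][CH2:8][O:5][CH3:7]`

Start with the ring where the bonds change: at the saddle point the reacting atoms N4, C7, O5 and C8 form a ring of four atoms, and the reaction, as drawn, is `NN(O)[NH:4][CH2:8][O:5][CH3:7]>>[O:5]=[CH2:8].NN(O)[NH:4][CH3:7]`. Sorted by what happens to the bonds, this step stands with steps that start from one molecule, from two public data sets, recomputed at one level, in which likewise a carbon-nitrogen bond forms, a carbon-nitrogen bond breaks, a carbon-oxygen bond breaks and a carbon-oxygen single bond becomes a double bond. The class takes in which changing bonds share an atom and leaves out all else in a structure; in size the members go up to 10 non-hydrogen atoms. Now the reactant itself, `[CH3:7][O:5][CH2:8][NH:4]N(N)O`, read along its chain. C7 is a methyl carbon with three hydrogens, and its one bond to a heavy atom goes to O5. O5 is an ether oxygen with C8 as its other neighbour. C8 is a methylene carbon with two hydrogens on it, and it joins O5 to N4. N4 carries one hydrogen and is bonded onward to an unlabelled nitrogen, and that nitrogen holds an amino group and a hydroxyl group. In this step C7-O5 breaks, C8-N4 breaks, C7-N4 forms, and C8-O5 rises to a double bond. New on the product side: formaldehyde, `[CH2:8]=[O:5]`, made of C8 with its two hydrogens and O5, and `[CH3:7][NH:4]N(N)O`, where N4 now bears the methyl group of C7. B3LYP-D3(BJ)/def2-SVP, gas phase, for energies, geometries and harmonic frequencies alike; in this class one molecule passes through the saddle point, and both barriers count from the minimum at the reactant end of the path. To the electronic barrier is added the change in zero-point energy, the energy that a molecule's vibrations keep even at absolute zero. In electronic energy the barrier is 70.7 kcal/mol, with zero-point energy 67.9 kcal/mol: this step's correction comes to -2.8 kcal/mol. Four in five of 123 counted steps of the class show a correction from -2.9 kcal/mol to -1.2 kcal/mol, median -1.9 kcal/mol; this step's correction lies inside that range. For a further step of the class: its electronic barrier less 1.9 kcal/mol, margin 1.0 kcal/mol: enough in at least four of five counted steps. For this step the median correction gives 68.8 kcal/mol, the computed barrier 67.9 kcal/mol: a gap of 0.9 kcal/mol, inside the margin.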